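Notes on this one, for later. The forecaster had the structures, the bonds that change, the level, the medium and the question in front of it, and it saw no number of the calculation. The step as drawn: `[CH2:6]=[N+:9]=[N-:3].Fc1cc(F)cc(C[C:2]#[CH:5])c1>>Fc1cc(F)cc(C[C:2]2=[CH:5][N:3]=[N:9][CH2:6]2)c1`. The step drawn here, read from left to right, is a 1,3-dipolar cycloaddition of a diazo compound to an alkyne. Partner A is `[CH2:6]=[N+:9]=[N-:3]`, which bears N3, C6 and N9, and partner B is `[CH:5]#[C:2]Cc1cc(F)cc(F)c1`, which bears C2 and C5.

Reading the drawing first. In partner A the chain runs C6, N9, N3, with C6 a methylene end, N9 carrying the formal positive charge and N3 the formal negative charge. In partner B, C5 is the terminal alkyne carbon with its hydrogen and C2 is the internal one. C2 also carries a methylene link to a phenyl ring with two fluorines meta to that link. Two bonds form, C6-C2 and N3-C5, and they close a ring of five atoms: C2, C5, N3, N9, C6. In that product ring C6-N9 drops to a single bond and C2-C5 is drawn double, and a nitrogen-nitrogen double bond joins N3 and N9.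

The forecaster reasoned that distortion of both partners and closed-shell repulsion of the two pi systems would set the barrier. It thought that the orbital interaction between the carbon end of the dipole and the alkyne would offset part of that. It expected the entropy cost of bringing two molecules together to put the free-energy barrier above the electronic one. The forecaster expected a stronger frontier orbital match for C6-C2 and so a shorter distance there than in N3-C5. The forecaster reasoned that the step should be strongly exothermic and that the ring should still be open at the transition state. The forecaster concluded that both bonds would still be long and that the transition state would be early.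

Now the calculation. For the energies, unless something else is named, an energy here is a free energy (harmonic, 1 atm) at ωB97M-V/def2-TZVP on geometries from B3LYP-D3(BJ)/def2-SVP in the gas phase and a barrier is counted from the separated molecules. For the overall step there is a reaction energy of -39.2 kcal/mol in free energy (harmonic, 1 atm) between the separate, relaxed molecules of the two sides at ωB97M-V/def2-TZVP//B3LYP-D3(BJ)/def2-SVP in the gas phase. Next, what the saddle point costs. The 17.1 kcal/mol of electronic energy to distort partner A, the 10.6 kcal/mol of electronic energy to distort partner B and the electronic interaction energy of -14.4 kcal/mol between them add up to the barrier of 13.3 kcal/mol in electronic energy above the separated molecules at B3LYP-D3(BJ)/def2-SVP in the gas phase. For the frontier orbitals of the partners the calculation has a gap of 5.4 eV from the HOMO of partner A to the LUMO of partner B at B3LYP-D3(BJ)/def2-SVP and a gap of 5.6 eV from the HOMO of partner B to the LUMO of partner A at B3LYP-D3(BJ)/def2-SVP.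

Back to the barrier. The step carries a 29.5 kcal/mol barrier in free energy (harmonic, 1 atm) above the separated molecules at ωB97M-V/def2-TZVP//B3LYP-D3(BJ)/def2-SVP in the gas phase. The blind forecast of 27.0 kcal/mol for the barrier in free energy (harmonic, 1 atm) above the separated molecules at ωB97M-V/def2-TZVP//B3LYP-D3(BJ)/def2-SVP in the gas phase turned out 2.5 kcal/mol too low.

Then the geometry of the saddle point, where the reacting atoms form a ring of five atoms. The optimised structure has a C6-C2 distance of 2.23 Å at the transition state. The forecast of 2.25 Å for C6-C2 turned out 0.02 Å too long, which counts as a hit. On the nitrogen side, the same structure has an N3-C5 distance of 2.33 Å. The forecast of 2.42 Å for N3-C5 turned out 0.09 Å too long, which counts as a hit. For scale, the product carries a C6-C2 distance of 1.49 Å at the product end of the path and an N3-C5 distance of 1.43 Å.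

Charge and bond order next, and bond orders are Wiberg bond orders in the IAO basis and charges are IAO charges, at B3LYP-D3(BJ)/def2-SVP. At the carbon end of partner A the path pairs a charge of -0.42 e on C6 at the reactant end of the path with a charge of -0.30 e on C6 at the transition state. Between the partners, partner A has given up 0.10 e of charge at the transition state, and partner B has taken up 0.10 e of charge at the transition state. Along the path the bonds change in one stage. The saddle point shows a C6-C2 bond order of 0.32 at the transition state and an N3-C5 bond order of 0.26 for the new bonds. The old bonds of the partners show a C6-N9 bond order of 1.32, a C2-C5 bond order of 2.56 and an N9-N3 bond order of 2.30. C6-C2 stands at 31% of its change in bond order, and N3-C5 stands at 23% of its change in bond order. On average the two forming bonds stand at 27% of their change in bond order, alongside a synchronicity of 0.87 at the transition state. The blind forecast that the transition state would be early holds: the transition state is early.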